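Let us put the drawing on the board: `c1csc(/[CH:8]=[CH:5]/[CH:1]=[CH2:9])c1.CO/[CH:7]=[CH:4]/C#N>>CO[C@@H:7]1[C@H:8](c2cccs2)[CH:5]=[CH:1][CH2:9][C@H:4]1C#N`. Partner A is `[CH2:9]=[CH:1]/[CH:5]=[CH:8]/c1cccs1`, which bears C1, C5, C8 and C9, and partner B is `CO/[CH:7]=[CH:4]/C#N`, which bears C4 and C7. We start with what sits on the reacting carbons. C8 carries a thiophene ring, C9 is a methylene end, and C5 and C1 stand between them with hydrogens only. On the other molecule, C7 carries a methoxy group and C4 carries a cyano group.

As drawn, from left to right, this step is a Diels-Alder reaction.

Now we read the two sides against each other. C9-C4 forms and C8-C7 forms. C9 and C4 end up joined, C8 and C7 as well, so a ring of six carbons closes. In that ring C1-C5 gains double-bond character, while C9-C1, C5-C8 and C4-C7 each drop to a single bond. The thiophene ring and the methoxy group end up on neighbouring ring carbons, and the cyano group stands on the carbon bonded to the former methylene end.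

That leaves us with some open questions. How long are the two new bonds at the saddle point? Which partner gives electrons to which? What does it cost to bend each partner into shape? How high is the climb, and where does the step end?

The calculation locates an exo transition state, in which the reacting atoms form a ring of six atoms. The optimised structure has lengths of 2.14 Å for C9-C4 and 2.22 Å for C8-C7 at the transition state. Bond orders are Wiberg bond orders in the IAO basis and charges are IAO charges, at B3LYP-D3(BJ)/def2-SVP. In those terms, the new bonds show a C9-C4 bond order of 0.43 at the transition state and a C8-C7 bond order of 0.36. C9-C4 has covered 45% of the way to its product bond order, and C8-C7 has covered 38% of the way to its product bond order. Among the bonds already drawn, we find a C1-C5 bond order of 1.46 and a C4-C7 bond order of 1.29. On average the two forming bonds stand at 41% of their change in bond order. This is a central transition state. Along the path the bonds change in one stage.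

Let us take the electrons next, starting with the frontier orbitals. The gap from the HOMO of partner A to the LUMO of partner B at B3LYP-D3(BJ)/def2-SVP, 4.7 eV, is smaller than the gap from the HOMO of partner B to the LUMO of partner A at B3LYP-D3(BJ)/def2-SVP, 5.2 eV. At the saddle point we see a net charge of 0.02 e on partner A at the transition state and a net charge of -0.02 e on partner B at the transition state.

Now we turn to energies. Energies are given in free energy (low modes after Grimme, 1 atm) at ωB97M-V/def2-TZVP//B3LYP-D3(BJ)/def2-SVP in the gas phase and a barrier is counted from the separated molecules, unless something else is named. What does the bending cost each partner? The electronic distortion energy of partner B at B3LYP-D3(BJ)/def2-SVP in the gas phase, 15.5 kcal/mol, is smaller than that of partner A, 24.1 kcal/mol. Against this cost stands an electronic interaction energy of -19.1 kcal/mol between the two distorted partners at the transition state at B3LYP-D3(BJ)/def2-SVP in the gas phase.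

So how high is the climb? The calculation gives a barrier of 41.7 kcal/mol at ωB97M-V/def2-TZVP//B3LYP-D3(BJ)/def2-SVP in the gas phase, in free energy (low modes after Grimme, 1 atm), above the separated molecules. And where does the step end? The ring closes with a reaction energy of -17.2 kcal/mol at ωB97M-V/def2-TZVP//B3LYP-D3(BJ)/def2-SVP in the gas phase, in free energy (low modes after Grimme, 1 atm), between the separate, relaxed molecules of the two sides.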